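`Cc1nnc(-c2c(-c3nnc(C4(C(F)(F)F)CC4)o3)[n:7][n:4](-[c:6]3[c:1](Cl)cc(Cl)c[cH:2]3)[c:8]2-[c:5]2ccc(Cl)cc2)o1`
`CCCC[C@@H](C)c1nnc(-c2c(C)[n:14](-[c:15]3ccc(Cl)cc3)[c:13](-[c:16]3[c:9](Cl)cc(Cl)c[cH:11]3)[n:10]2)s1`
`CC[C@H](C)N(C)C(=O)c1nc2ccc(Cl)[cH:19][c:17]2[c:20](-[c:18]2[cH:22]ccc[c:23]2Cl)[n:21]1`

I start with the rings. A pyrazole and a dichlorophenyl ring meet at a single bond, N4-C6, and I take that bond as my axis: `Cc1nnc(-c2c(-c3nnc(C4(C(F)(F)F)CC4)o3)[n:7][n:4](-[c:6]3[c:1](Cl)cc(Cl)c[cH:2]3)[c:8]2-[c:5]2ccc(Cl)cc2)o1`. The pyrazole also carries a chlorophenyl group and a pair of oxadiazole rings. One oxadiazole ends in a methyl group. The other ends in a cyclopropane ring that bears a trifluoromethyl group. Next to the axis of case A, C1 bears a chlorine, C2 bears a hydrogen, C8 bears an aryl ring and N7 is bare.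

Now I look at an imidazole. It meets a dichlorophenyl ring at C13-C16: `CCCC[C@@H](C)c1nnc(-c2c(C)[n:14](-[c:15]3ccc(Cl)cc3)[c:13](-[c:16]3[c:9](Cl)cc(Cl)c[cH:11]3)[n:10]2)s1`. The imidazole also holds a methyl group, a chlorophenyl group and a thiadiazole ring. That thiadiazole ends in a branched hexyl chain with a single stereocentre. Next to the axis of case B, N10 is bare, N14 bears an aryl ring, C11 bears a hydrogen and C9 bears a chlorine.

My last drawing has a quinazoline, a benzene ring fused to a pyrimidine ring. A chlorophenyl ring sits on it through C20-C18: `CC[C@H](C)N(C)C(=O)c1nc2ccc(Cl)[cH:19][c:17]2[c:20](-[c:18]2[cH:22]ccc[c:23]2Cl)[n:21]1`. The fused benzene ring holds a chlorine. The pyrimidine ring holds an amide, and the amide nitrogen bears a methyl group and a branched butyl group with a stereocentre. Around C20-C18 of case C, C17 belongs to a fused ring, N21 is bare, C23 bears a chlorine and C22 bears a hydrogen.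

In each the step is the passage of two joined aromatic rings through one plane. How do the barriers rank? I want to walk each ring through that plane, atom by atom, and then read off the energy.

Barriers are gas-phase electronic energies above the starting form. Behind the numbers is a neural network potential, OrbMol v2, built to match ωB97M-V/def2-TZVPD; each barrier comes from one starting conformer only.

I begin with the pyrazole. In the flat form of case A C8 lines up with C2, and N7 with C1. The twist of one ring against the other of case A reads 2° at the saddle point, against about 70° at the start and about 75° at the end. I find C5 at the head of the chlorophenyl group, and H2 on C2. At the saddle point C5···H2 of case A is down to 2.20 Å. The group joined through C8-C5 of case A turns along with it. I write down a climb of 12.4 kcal/mol to the saddle point for case A. The second minimum of case A sits 1.4 kcal/mol above the first.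

Next comes the imidazole. At the saddle point N14 of case B faces C11 and N10 faces C9. The angle between the two ring planes of case B is about 75° at the start, 0° at the saddle point and about 70° at the end. I locate C15 at the head of the chlorophenyl group on the imidazole, and H11 on C11. The nearest approach on that side of case B is C15···H11 at 2.24 Å. N14-C15 of case B turns as well on the way. My notes now hold a saddle point 6.7 kcal/mol above the start for case B. The two minima of case B lie 0.1 kcal/mol apart, too little to call one the lower.

I finish with the quinazoline. Going through the plane brings C17 of case C past C22 and N21 past C23. The twist about C20-C18 of case C reads 11° at the saddle point, against about 70° at the start and about 70° at the end. I place H19 on the fused benzene ring and H22 on C22 of the chlorophenyl ring. H19···H22 of case C at 1.65 Å is the closest contact on its side at the saddle point. The calculation gives a saddle point 17.5 kcal/mol above the start for case C. 0.9 kcal/mol parts the two ends of case C, which count as level.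

I set the barriers side by side and answer my question.

Ranked by rising barrier: case B, case A, case C.

I keep two cautions beside that order.

They differ far from the moving part too, and the numbers hold all of it.

One saddle point was located for each; other ways were not computed.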